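`CC[O:5][C@:1]1(COC(C)=O)[N:7]=[N:4]1`

The reacting carbon C1 bears two groups outside its ring: an ethoxy group, attached through O5, and an acetoxymethyl group, attached through its methylene carbon. That methylene carbon carries the ester oxygen of the acetate. No hydrogen stands on C1. The remaining two bonds of C1 go to N7 and N4, which completes a three-membered ring, and N7 and N4 are joined to each other by a double bond and carry no further substituent. The molecule has no formal charge. The step as drawn is `CC[O:5][C@:1]1(COC(C)=O)[N:7]=[N:4]1>>CC[O:5][C:1]COC(C)=O.[N:7]#[N:4]`. As drawn, from left to right, this step is a loss of dinitrogen from a diazirine to a carbene. Two bonds break, C1-N7 and C1-N4, and the ring is gone. N7 and N4 leave as a molecule of their own, `N#N`, in which they are joined by a triple bond. The other product, `CC[O:5][C:1]COC(C)=O`, has a divalent C1, bonded to O5 and to the methylene carbon and bearing no nitrogen. Gas phase, electronic energies, barriers from the reactant at its lowest located minimum; the geometries come from B3LYP-D3(BJ)/def2-SVP. This step's barrier reads 31.2 kcal/mol at M06-2X/def2-TZVP and 28.9 kcal/mol at ωB97M-V/def2-TZVP, a move by -2.3 kcal/mol. Among the 57 steps of its class computed alike the median move is -2.1 kcal/mol; between -2.4 kcal/mol and -1.8 kcal/mol lie eight of ten: this step lies inside that span. What carries over to a next step computed alike is the barrier at M06-2X/def2-TZVP plus the class's median, with an allowance of 0.3 kcal/mol, as an estimate of the barrier at ωB97M-V/def2-TZVP: in the class itself that held for eight of ten or more of the steps. If nothing is added, this step's barrier at M06-2X/def2-TZVP is 2.3 kcal/mol off the one at ωB97M-V/def2-TZVP; the class's median added gives a sum of 29.1 kcal/mol, 0.2 kcal/mol away: within the allowance. The 57 steps counted do not include this step.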